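How high is the barrier for this step, and where does the hydrogen sit at the saddle point?

Let us take it patiently, and begin with what the forecaster could see, and what not. It could see the structures and the bonds that change, and it could see no number from the calculation. So look at what it had in front of it: `C1(=C(\[C@H](CCCCCC)C)O)/C(N([C@@H](C1=O)[C@H:5]([CH3:8])[O:4][C:6](=[O:1])C)C)=O>>C(CCC)CC[C@H](C)/C(=C1\C(=O)[C@@H]([CH:5]=[CH2:8])N(C1=O)C)O.C[C:6]([OH:1])=[O:4]`.

As drawn, the step is a loss of acetic acid from an acetate.

Read the drawing atom by atom. In the reactant the acetate group is bonded to C5 through O4, C6 carries the carbonyl oxygen O1, and C5 also carries the methyl carbon C8, which bears H8. In the products C5 and C8 make up a vinyl group, and the acid has the former H8 on O1. So O1-H8 forms, C5-O4 breaks and C8-H8 breaks. C5-C8 rises to a double bond, O4-C6 turns into a double bond, and C6-O1 becomes single.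

Now the forecaster's reasoning. The forecaster pictured O1 pulling H8 off C8 while C5-O4 broke in one concerted step. It reasoned that the lack of a base and the gas phase should push the barrier up. The forecaster expected a secondary carbon at C5 to carry partial positive charge better than a primary one would. It expected the ketone and amide neighbours on the ring carbon to offset part of that gain. The forecaster judged that an unactivated methyl group would give C8-H8 no special acidity. For the geometry, the forecaster expected substantial hydrogen transfer between C8 and O1. It reasoned that the carbonyl oxygen would be a fairly strong base in an ion-pair-like structure. The hydrogen should lie slightly nearer carbon than oxygen, because proton transfer was expected to be less advanced than carbon-oxygen cleavage.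

Now to the calculation.

Behind energies and geometries stands the neural network potential OrbMol v2. The potential was fitted to ωB97M-V with def2-TZVPD. A small network taught on like steps at the potential's target DFT level adjusted the electronic energies and left the geometries unchanged. The zero is the reactant-side minimum, in gas-phase electronic energy.

For this step the calculation arrives at a 48.8 kcal/mol barrier. The blind forecast of 48.0 kcal/mol for the barrier was 0.8 kcal/mol too low. The step as a whole comes with a reaction energy of 11.3 kcal/mol from one end of the path to the other, the products staying together as one complex. The barrier comes from a single initial conformer.

Next we look at the bonds themselves, and one definition helps here: the bond orders are Wiberg's, by GFN2-xTB. For the bond to the departing oxygen, the optimised structures have C5-O4 at 1.45 Å at the start of the path and C5-O4 measuring 2.07 Å in the transition state. Beside that stands C5-O4 with a bond order of 0.28. Around the acetate carbon, the calculation yields C6-O1 with a bond order of 1.43 and O4-C6 with a bond order of 1.48. For the vinyl bond, the same structure has C5-C8 with a bond order of 1.39.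

That brings us to your hydrogen, and we begin on its carbon side. Here the computed structures have C8-H8 of length 1.09 Å in the path's first minimum and C8-H8 measuring 1.28 Å at the saddle point. The forecast of 1.29 Å for C8-H8 was 0.01 Å too long. The same bond shows C8-H8 with a bond order of 0.50.

On the oxygen side, the acid has O1-H8 at 0.98 Å at the product end of the path. The saddle point has O1-H8 with a bond order of 0.32 in the transition structure, and its geometry gives O1-H8 at 1.35 Å at the saddle point. The forecast of 1.33 Å for O1-H8 lay 0.02 Å too short. Zero-point energy is left out of the electronic energies, while a hydrogen moves in this step.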